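`O=[N+]([O-])c1ccc([C:9]#[N+:5][O-:7])cc1.CS[CH:6]=[CH2:8]`

Let me set down the bonds. C9-C8 forms. O7-C6 forms. Those are the two new bonds, and nothing in the drawing breaks outright.

Now the molecules. One reactant is `O=[N+]([O-])c1ccc([C:9]#[N+:5][O-:7])cc1`. Here C9 carries the nitrophenyl ring and is triply bonded to N5, which bears a positive formal charge, and O7 at the end bears the negative one. The other reactant is `CS[CH:6]=[CH2:8]`. C6 carries the methylthio group. C8 is the methylene end.

I join them. C9 takes C8, and O7 takes C6. The triple bond C9-N5 drops to a double bond. The double bond C8-C6 drops to a single bond. I write the product: `CS[C@@H:6]1[O:7][N:5]=[C:9](c2ccc([N+](=O)[O-])cc2)[CH2:8]1`. It holds a ring of five atoms as drawn, with the methylthio group on the carbon next to oxygen and the nitrophenyl ring still on C9. The formal charges on N5 and O7 are gone.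

At the saddle point the reacting atoms C9, N5, O7, C6 and C8 form a ring of five atoms. The saddle point and the minima on both sides were optimised at B3LYP-D3(BJ)/def2-SVP. Every other level I look at is a single point on those geometries.

How high is the barrier? How does the number differ when the level is changed? What does the dispersion term contribute? I fix the convention: what follows is electronic energy at B3LYP-D3(BJ)/def2-SVP in the gas phase wherever nothing else is named, with each barrier counted from the separated molecules.

I start at the geometry's own level. The calculation finds a 4.5 kcal/mol barrier in electronic energy above the separated molecules at B3LYP-D3(BJ)/def2-SVP in the gas phase. The step as a whole comes with a reaction energy of -46.1 kcal/mol in electronic energy between the separate, relaxed molecules of the two sides at B3LYP-D3(BJ)/def2-SVP in the gas phase.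

Next I take the closest relative by name. That leaves an 11.6 kcal/mol barrier in electronic energy above the separated molecules at B3LYP/def2-SVP//B3LYP-D3(BJ)/def2-SVP in the gas phase. Put as a shift, at B3LYP-D3(BJ)/def2-SVP, in electronic energy, the D3(BJ) dispersion term lowers the barrier, counted from the separated molecules, by 7.0 kcal/mol. The reaction energy here is a reaction energy of -39.4 kcal/mol in electronic energy between the separate, relaxed molecules of the two sides at B3LYP/def2-SVP//B3LYP-D3(BJ)/def2-SVP in the gas phase.

Now the next level by name. I get an 11.7 kcal/mol barrier in electronic energy above the separated molecules at ωB97X-D/def2-TZVP//B3LYP-D3(BJ)/def2-SVP in the gas phase. Against the starting level, in electronic energy in the gas phase, the change from B3LYP-D3(BJ)/def2-SVP to ωB97X-D/def2-TZVP//B3LYP-D3(BJ)/def2-SVP raises the barrier, counted from the separated molecules, by 7.2 kcal/mol. For the whole step this gives a reaction energy of -47.9 kcal/mol in electronic energy between the separate, relaxed molecules of the two sides at ωB97X-D/def2-TZVP//B3LYP-D3(BJ)/def2-SVP in the gas phase.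

One level remains. Its single points yield a 10.3 kcal/mol barrier in electronic energy above the separated molecules at ωB97M-V/def2-TZVP//B3LYP-D3(BJ)/def2-SVP in the gas phase. The whole step has a reaction energy of -52.9 kcal/mol in electronic energy between the separate, relaxed molecules of the two sides at ωB97M-V/def2-TZVP//B3LYP-D3(BJ)/def2-SVP in the gas phase. As for the shift, in electronic energy in the gas phase, the change from B3LYP-D3(BJ)/def2-SVP to ωB97M-V/def2-TZVP//B3LYP-D3(BJ)/def2-SVP raises the barrier, counted from the separated molecules, by 5.7 kcal/mol.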